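Student: In this rearrangement the nitrogen and a hydrogen both change places, so how do I follow what happens along the path?

Start with the bonds, read straight off the labelled reaction `C[NH:4][C:7](=O)[CH2:5][CH:10]=[C:1]=[O:3]>>C[NH:4][C:1](=[O:3])/[CH:10]=[CH:5]\[CH:7]=O`. Two bonds form, N4-C1 and C7-H5. Two bonds break, C5-H5 and N4-C7. In the reactant `C[NH:4][C:7](=O)[CH2:5][CH:10]=[C:1]=[O:3]` the nitrogen N4 carries a methyl group and is bonded to the carbonyl carbon C7. That carbon is joined to C5, which holds H5, and C5 is joined to C10, the carbon next to the ketene carbon C1 with its oxygen O3. In the product `C[NH:4][C:1](=[O:3])/[CH:10]=[CH:5]\[CH:7]=O` the nitrogen is bonded to C1, and C7 has become an aldehyde carbon that carries the former H5. Between them the drawing changes as well. C10-C5 rises to a double bond, and C1-C10 drops to a single bond.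

So the methylamino group travels from one carbonyl carbon to the other end of the chain, while the hydrogen hops from C5 to its neighbour C7. The transition state has a ring made of six of the seven named atoms, and a bond that changes only in its computed order, C1-O3, lies outside that ring.

That leaves several questions open. Where on the path does the transition state lie? How do the two bonds to H5 change relative to each other? How high is the climb?

Two conventions are needed for the walk: bond orders are Wiberg bond orders in the IAO basis and charges are IAO charges, and what follows is electronic energy at B3LYP-D3(BJ)/def2-SVP in the gas phase wherever nothing else is named, with each barrier counted from the minimum at the reactant end of the path.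

Now go to the middle of the path and look at two things in the molecule. One is H5, which stands between C5 and C7. The other is N4, which is in contact with both C7 and C1. In the calculation, 50% into the stretch of the path in which the bonds change, the electronic energy at B3LYP-D3(BJ)/def2-SVP in the gas phase stands at 50.6 kcal/mol above the minimum at the reactant end of the path; C7-H5 is 1.39 Å long (bond order 0.45), N4-C1 is 1.60 Å long (0.74), C5-H5 is 1.57 Å long (0.31), N4-C7 is 1.59 Å long (0.73). As for the saddle point itself, the transition state comes at 49% of the stretch of the path in which the bonds change.

Next comes the question about the hydrogen. Both of its bonds share the atom H5, and the computed path settles how they relate: along the path C5-H5 and C7-H5 change together.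

Then look at the end of the stretch. What to check there is whether H5 belongs to the aldehyde carbon, what N4 has become to C1, and what is left between N4 and C7. At that end, 100% into the stretch of the path in which the bonds change, the electronic energy at B3LYP-D3(BJ)/def2-SVP in the gas phase stands at 12.1 kcal/mol above the minimum at the reactant end of the path; C7-H5 is 1.12 Å long (bond order 0.89), N4-C1 is 1.40 Å long (1.08), C5-H5 is 2.23 Å long (0.00), N4-C7 is 2.38 Å long (0.10).

Last, the height of the climb. The path's own top corresponds to a 50.7 kcal/mol barrier in electronic energy above the minimum at the reactant end of the path at B3LYP-D3(BJ)/def2-SVP in the gas phase. A single-point energy on the same geometries gives a 53.8 kcal/mol barrier in electronic energy above the minimum at the reactant end of the path at ωB97M-V/def2-TZVP//B3LYP-D3(BJ)/def2-SVP in the gas phase.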